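Look at the two molecules with me, and start where the forecaster started. To the forecaster this step was a cyclic hand-over of two hydrogens inside one ring of reacting atoms. Here is the reaction as drawn: `N[O:6][C:5](N)=O.C[CH2:4][OH:1]>>C[CH:4]=[O:1].N[OH:6].N[CH:5]=O`. To fix the names, partner A is `C[CH2:4][OH:1]`, which bears O1, H4, C4 and H1, and partner B is `N[O:6][C:5](N)=O`, which bears C5 and O6. Read off what has to happen. H4-C5 forms and H1-O6 forms. C4-H4 breaks, O1-H1 breaks and C5-O6 breaks. The alcohol ends as an aldehyde, the carbon C5 ends with a hydrogen where it had an oxygen, and O6 leaves with its nitrogen and with H1.

What did the forecaster make of that? The forecaster reasoned that C5 is stabilised by its amino group and by O6, so that it should be a reluctant taker of H4. It reasoned that C5-O6 would therefore have to be stretched a good way before H4 could come across. The forecaster thought the leaving group was acceptable, but that H1 should already be moving toward O6 so that the fragment could depart neutral. It reasoned that the alcohol carbon, with only a methyl group beside it, would give small help to the developing carbonyl. The forecaster concluded that the transition state should be late, with C5-O6 long and O1-H1 stretched. It expected a demanding climb, one that should lie above simple proton transfers and below an outright homolysis.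

Now to the optimised saddle point, where the reacting atoms form a ring of six. Begin with the bond that lets the leaving group go. In the calculation you find C5-O6 measuring 1.39 Å at the reactant end of the path, and then C5-O6 measuring 1.83 Å at the transition state. On this length, the forecast of 1.95 Å for C5-O6 is 0.12 Å longer than the calculated value and counts as a hit.

And the hydroxyl proton? The reactant complex has O1-H1 measuring 0.97 Å at the reactant end of the path; the saddle point has O1-H1 measuring 1.21 Å at the transition state. The forecast of 1.20 Å for O1-H1 is 0.01 Å shorter than the calculated value and counts as a hit. On the other side of that same proton the geometry shows H1-O6 measuring 1.20 Å. The hydrogen on carbon sits between its two carbons with C4-H4 measuring 1.34 Å and H4-C5 measuring 1.35 Å.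

Which atoms actually move as the system crosses the top? The saddle point has a single imaginary frequency of 1421i cm-1. Within that mode, O1-H1 makes up 36% of the stretching of the several forming and breaking bonds in the imaginary mode, and H1-O6 makes up 35% of the stretching of the several forming and breaking bonds in the imaginary mode. For the heavy-atom bond, C5-O6 makes up 1% of the stretching of the several forming and breaking bonds in the imaginary mode.

How far has each bond come? One word on terms: by bond order is meant the Wiberg bond order in the IAO basis, by charge the IAO charge, at B3LYP-D3(BJ)/def2-SVP. For the departing oxygen, C5-O6 has made 55% of its change in bond order at the transition state. For the hydrogen arriving at C5, H4-C5 has made 49% of its change in bond order. Over the whole set, the several forming and breaking bonds have made 52% of their change in bond order on average. Where does that put the saddle point on the path? The blind forecast that the transition state would be late does not hold: the saddle point is central.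

Does charge pass between the molecules? You can read it directly: partner A has given up 0.18 e of charge at the transition state.

Only now do you need energies, and a convention comes with them: what follows is electronic energy at ωB97M-V/def2-TZVP on geometries from B3LYP-D3(BJ)/def2-SVP in the gas phase wherever nothing else is named, with each barrier counted from the complex of the two partners. Ask what it costs to bend each molecule into its shape at the top. The answer is that the electronic distortion energy of partner A at B3LYP-D3(BJ)/def2-SVP in the gas phase, 45.8 kcal/mol, is smaller than that of partner B, 59.5 kcal/mol. Set against that cost stands an electronic interaction energy of -53.3 kcal/mol between the two distorted partners at the transition state at B3LYP-D3(BJ)/def2-SVP in the gas phase. Across the path from one minimum to the other, the computation yields a reaction energy of 13.7 kcal/mol in electronic energy between the minima at the two ends of the path at ωB97M-V/def2-TZVP//B3LYP-D3(BJ)/def2-SVP in the gas phase.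

How high is the climb itself? One functional returns a barrier in electronic energy above the complex of the two partners at M06-2X/def2-TZVP//B3LYP-D3(BJ)/def2-SVP in the gas phase that comes to 74.4 kcal/mol. The reference treatment arrives at a barrier in electronic energy above the complex of the two partners at ωB97M-V/def2-TZVP//B3LYP-D3(BJ)/def2-SVP in the gas phase that comes to 73.8 kcal/mol. As to the height, the blind forecast of 42.0 kcal/mol for the barrier in electronic energy above the complex of the two partners at ωB97M-V/def2-TZVP//B3LYP-D3(BJ)/def2-SVP in the gas phase lies 31.8 kcal/mol under the calculated value.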